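`C[C:6](=[O:4])[O:8][CH2:2][CH2:3]OC=O>>C[C:6]([OH:4])=[O:8].O=CO[CH:3]=[CH2:2]`

Of the two carbons in the chain between the ester oxygens, is the one next to the formate oxygen at its most negative at the transition state, of the three places along the path?

The starting material `C[C:6](=[O:4])[O:8][CH2:2][CH2:3]OC=O` is a two-carbon chain with an acetate group at one end and a formate group at the other. It splits into acetic acid, `C[C:6]([OH:4])=[O:8]`, and vinyl formate, `O=CO[CH:3]=[CH2:2]`. H3-O4 forms, while H3-C3 and C2-O8 break. For the product end, where the path ends, the product molecules lie side by side in one complex.

The IAO charges on the named atoms, at B3LYP-D3(BJ)/def2-SVP, in e, each at the reactant end of the path, at the transition state and at the product end: H3 0.15, 0.28, 0.36; C3 -0.05, -0.16, 0.05; C2 -0.05, -0.07, -0.33; O8 -0.34, -0.44, -0.46; C6 0.52, 0.54, 0.53; O4 -0.45, -0.46, -0.47.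

C3 is the chain carbon that bears the formate oxygen and the hydrogen H3, and at the transition state C3 is more negative than at the reactant end of the path, by 0.11 e, and than at the product end, by 0.21 e. H3 is the hydrogen that leaves this carbon for the carbonyl oxygen of the acetate group, and on the way to the transition state H3 has become more positive by 0.13 e: the largest such shift among the named atoms.

The Wiberg bond orders (IAO basis, at B3LYP-D3(BJ)/def2-SVP) of the bonds that change, again at the reactant end of the path, the transition state and the product end: H3-O4 0.00, 0.41, 0.81; H3-C3 0.93, 0.42, 0.01; C2-O8 0.92, 0.42, 0.01; C3-C2 1.01, 1.35, 1.90; O8-C6 1.08, 1.45, 1.78; C6-O4 1.79, 1.40, 1.10.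

The reacting atoms form a ring of six atoms at the transition state, with H3 held between C3 and O4. In the mode that belongs to the single imaginary frequency of 1602i cm-1 at the transition state, H3-C3 and H3-O4 have the largest shares of the stretching of the three forming and breaking bonds: 50% and 49%.

The Wiberg orders of an atom's own changing bonds, summed at the reactant end of the path, then at the transition state, then at the product end: C3 (H3-C3 and C3-C2): 1.94, 1.77, 1.91, with its lowest value at the transition state; H3 (H3-O4 and H3-C3): 0.93, 0.83, 0.82, with a value at the transition state that is neither its lowest nor its highest by as much as 0.10.

Where a labelled atom with two or more changing bonds is more negative at the transition state than at either end of the path, the sum of these bonds' orders is lowest at the transition state, by 0.10 or more against both ends, in 95 of every 100 such atoms in the steps computed for this set as this one was, neither lowest nor highest by that much in 5, and highest in 0; C3 belongs to the 95 with the lowest sum at the transition state.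

For the loss of acetic acid from this diester the calculation gives a barrier in electronic energy above the reactant at its lowest located minimum at ωB97M-V/def2-TZVP//B3LYP-D3(BJ)/def2-SVP in the gas phase that comes to 55.3 kcal/mol.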